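The step is drawn as `CO[Si:8]OC.Fc1cc(F)cc([SiH3:1])c1>>CO[SiH:8](OC)[SiH2:1]c1cc(F)cc(F)c1`. On the left, Si8 carries two methoxy groups, each bound through its oxygen, and no hydrogen, so this silicon has two neighbours. The second molecule on that side has Si1 as its reacting centre: this silicon bears three hydrogens, H1 among them, and a six-membered benzene ring. That ring carries two fluorine atoms, both meta to the ring carbon bound to Si1, and so neither fluorine stands on a carbon adjacent to that one. On the right, Si8 has four neighbours: the two methoxy oxygens, the former H1 and Si1. Si1 there keeps the ring and its other two hydrogens. Comparing the two sides, Si8-Si1 forms, Si8-H1 forms and Si1-H1 breaks. H1 thus moves from Si1 to Si8, and the two silicon atoms end up joined directly. The methoxy groups and the ring take no part in the change: none of their bonds is among those that form or break.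

As drawn, from left to right, this step is an insertion of a silylene into the Si-H bond of a hydrosilane.

Energies and bond orders along the path need a stated convention. Here the level is B3LYP-D3(BJ)/def2-SVP in the gas phase, energies are told in electronic energy and a barrier is measured from the complex of the two partners, save where something else is named. The bond orders are of Wiberg's kind, in the IAO basis and the charges are IAO charges. Along the climb, the atoms to look at are Si8, Si1 and H1, which carry all three changing bonds. What do these three bonds look like at the middle of the stretch? 50% of the way along the stretch of the path in which the bonds change, the electronic energy at B3LYP-D3(BJ)/def2-SVP in the gas phase lies 24.5 kcal/mol above the complex of the two partners; Si8-Si1 measures 2.66 Å (bond order 0.31), Si8-H1 measures 2.05 Å (0.20), Si1-H1 measures 1.51 Å (0.74).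

Where does the transition state lie? The transition state comes at 77% of the stretch of the path in which the bonds change. How high does it stand? The saddle point carries a 33.6 kcal/mol barrier in electronic energy above the complex of the two partners at B3LYP-D3(BJ)/def2-SVP in the gas phase. Beside it stands a 29.2 kcal/mol barrier in electronic energy above the complex of the two partners at ωB97M-V/def2-TZVP//B3LYP-D3(BJ)/def2-SVP in the gas phase. How far have the bond changes come at the transition state? Judged by how far the bond changes have come at the transition state, 64% on average (under 40% early, over 60% late), the transition state is late; the per cent of the stretch says where it lies on the way, which is another measure. The path has a single stage.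

The pair to look at now is Si1 and H1, whose bond breaks in this step. 99% of the way along the stretch of the path in which the bonds change, the electronic energy at B3LYP-D3(BJ)/def2-SVP in the gas phase lies 19.3 kcal/mol above the complex of the two partners; Si8-Si1 measures 2.31 Å (bond order 0.93), Si8-H1 measures 1.58 Å (0.75), Si1-H1 measures 2.26 Å (0.07). From the point at 99% of that stretch the energy has 34.9 kcal/mol yet to fall to the minimum at the product end of the path. For the whole step, the calculation gives a -15.6 kcal/mol reaction energy in electronic energy between the minima at the two ends of the path at B3LYP-D3(BJ)/def2-SVP in the gas phase.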